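`C[C:1](=O)[C@:4]1(C)[CH:6]=[CH:9][C:2](c2ccc(Cl)cc2)=[CH:7]1`

An acetyl group and a methyl group sit together on the ring carbon C4 of this cyclopentadiene, and a para-chlorophenyl group sits on the ring carbon C2: `C[C:1](=O)[C@:4]1(C)[CH:6]=[CH:9][C:2](c2ccc(Cl)cc2)=[CH:7]1>>C[C:1](=O)[C@H:6]1[C:4](C)=[CH:7][C:2](c2ccc(Cl)cc2)=[CH:9]1`. As drawn, from left to right, this step is a [1,5]-sigmatropic shift of an acyl group around a cyclopentadiene ring.

The ring of the reactant has five carbons, in the order C4, C6, C9, C2, C7, and C7 closes back onto C4. C4 is its saturated carbon and bears no hydrogen: its four neighbours are the carbonyl carbon C1 of the acetyl group, the methyl carbon, and the ring atoms C6 and C7. C6, C7 and C9 each carry one hydrogen. C6 is doubly bonded to C9, and C7 is doubly bonded to C2, the carbon that carries the aryl group. The two ring double bonds are joined through the single bond C9-C2.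

Between the two sides of the arrow, the C1-C4 bond breaks and the C1-C6 bond forms, and the acetyl group changes its ring carbon from C4 to its neighbour C6. In the same step, C6-C9 and C2-C7 each drop to a single bond, while C4-C7 and C9-C2 each rise to a double bond. C1 keeps its oxygen and its methyl group on both sides, and the chlorophenyl ring keeps all its bonds.

The product, `C[C:1](=O)[C@@H:6]1[CH:9]=[C:2](c2ccc(Cl)cc2)[CH:7]=[C:4]1C`, has C6 as its saturated ring carbon, bearing the acetyl group and a hydrogen, with its configuration drawn as defined. C4 now bears the methyl group on the new double bond to C7, and C2 bears the aryl group on the new double bond to C9.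

Barriers from the reactant at its lowest located minimum, in electronic energy, in the gas phase, on geometries optimised at B3LYP-D3(BJ)/def2-SVP. The barrier of this step: 18.8 kcal/mol at B3LYP-D3(BJ)/def2-SVP; 19.0 kcal/mol at B3LYP-D3(BJ)/def2-TZVP; the move, +0.2 kcal/mol. Among the 60 steps of its class computed alike the median move is +0.3 kcal/mol; between -0.4 kcal/mol and +1.1 kcal/mol lie eight of ten: this step lies inside that span. Between B3LYP-D3(BJ)/def2-SVP and B3LYP-D3(BJ)/def2-TZVP the class's median move is small, +0.3 kcal/mol: on a next step of this class computed alike it is the allowance that counts: 0.8 kcal/mol around the barrier at B3LYP-D3(BJ)/def2-SVP with the median added, as in eight of ten or more of these steps. Held against this step: the sum, 19.1 kcal/mol, lies 0.1 kcal/mol from the barrier at B3LYP-D3(BJ)/def2-TZVP, 19.0 kcal/mol: inside the allowance.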